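The forecaster saw the drawn structures, the bonds that change, the level of theory and the medium, and it saw no number from the calculation. The reactant `NC1(N)N[CH2:7][C:6]1(N)[OH:4]` is a four-membered ring made of one nitrogen and three carbons. C6 carries an amino group and the hydroxyl group O4-H4. C7 is the ring methylene, bonded to C6 and to the ring nitrogen. The third ring carbon carries two amino groups. In the product `NC(N)(N[CH3:7])[C:6](N)=[O:4]` the ring is open. Between the two pictures C7-C6 breaks, O4-H4 breaks and C7-H4 forms, so C7 is a methyl carbon on nitrogen in the product. C6-O4 rises to a double bond, and C6 keeps its amino group beside the new carbonyl. The four atoms O4, H4, C7 and C6 form the ring of reacting atoms at the saddle point.

The forecaster reasoned that a four-membered arrangement is a cramped and electronically poor setting for handing over a hydrogen. It reasoned that this geometry should keep the barrier up. The forecaster thought that opening the small ring would make the stretching of the carbon-carbon bond cheaper than in an open chain. It expected the amino group on C6 to stabilise the developing carbonyl. The forecaster argued that C7 would take on carbanion-like character with poor stabilisation, so that the hydrogen transfer should stay tightly coupled to the cleavage. The forecaster held that the ring opening should drive the event, so it expected C7-C6 to be clearly stretched at the saddle point. It expected O4-H4 to be only moderately elongated, with the hydrogen leaning toward C7. The forecaster concluded that the transition state would be late, since it pictured the breaking bond as advanced and the carbonyl as largely formed.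

The geometry comes before the energies. The calculation places 1.90 Å for C7-H4 and 1.02 Å for O4-H4 and 2.52 Å for C7-C6 at the transition state. For the electronic picture, the bond orders are of Wiberg's kind, in the IAO basis and the charges are IAO charges, at B3LYP-D3(BJ)/def2-SVP on the data set's geometries. The calculation gives a C7-C6 bond order of 0.20 at the transition state and an O4-H4 bond order of 0.65. The new bond to hydrogen has a C7-H4 bond order of 0.16, and the carbonyl in the making has a C6-O4 bond order of 1.21. On how much of its change each bond has made: C7-C6 has made 79% of its change in bond order, and O4-H4 has made 23% of its change in bond order. For the forming bond, C7-H4 has made 17% of its change in bond order. Over all of them, the three forming and breaking bonds have made 40% of their change in bond order on average. The calculation also gives a synchronicity of 0.51 at the transition state. The hydrogen transfer lags behind the cleavage, and the two are less tightly coupled than the forecaster expected. The charges show the polarity of the opened bond, with -0.58 e on C7 at the transition state and 0.41 e on C6.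

Now the heights. By convention, energies are given in electronic energy at B3LYP-D3/TZVP in the gas phase, unless something else is named, and a barrier is counted from the reactant as the data set optimised it on its own. The energies are the RGD1 data set's own, at B3LYP-D3/TZVP; the set assigned the saddle point to this reaction with a trained classifier and reports no path followed from it at a DFT level; bond orders and charges are ours, at B3LYP-D3(BJ)/def2-SVP on the data set's geometries. The calculation gives a 54.3 kcal/mol barrier in electronic energy at B3LYP-D3/TZVP in the gas phase (above the reactant as the data set optimised it on its own). The two sides differ by a reaction energy of -26.3 kcal/mol in electronic energy at B3LYP-D3/TZVP in the gas phase (between the molecules of the two sides, each as the data set optimised it on its own). The way back has a reverse barrier of 80.6 kcal/mol in electronic energy at B3LYP-D3/TZVP in the gas phase (above the product as the data set optimised it on its own).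

The verdicts are taken item by item. On the height: the blind forecast of 48.0 kcal/mol for the barrier in electronic energy at B3LYP-D3/TZVP in the gas phase (above the reactant as the data set optimised it on its own) came out 6.3 kcal/mol too low. On the carbon-carbon distance: the blind forecast of 2.10 Å for C7-C6 at the transition state came out 0.42 Å too short. On the hydroxyl bond: the forecast of 1.25 Å for O4-H4 came out 0.23 Å too long. On the position of the saddle point: the blind forecast that the transition state would be late does not hold: this is an early transition state.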